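In `Cl[C:9]1=[CH:3]C[CH:2]=[CH:6]1.COC(OC)/[CH:4]=[N:1]/C>>COC(OC)[C@H:4]1[C@H:2]2C[C@H:3]([C:9](Cl)=[CH:6]2)[N:1]1C`, chlorine stands on C9, next to the diene terminus C3, while the imine carbon C4 carries a dimethoxymethyl group and N1 carries a methyl group. The diene is a five-membered ring, with one methylene carbon between C2 and C3. The new bonds are C2-C4 and C3-N1. As drawn, C6-C9 rises to a double bond, and C2-C6, C9-C3 and C4-N1 each drop to a single bond. The step drawn here, read from left to right, is a hetero-Diels-Alder reaction of a diene with a heterodienophile. The transition state in question is the exo one, with dimethoxymethyl as the reference group.

The forecaster reasoned that an uncharged imine is a weak partner for this addition. It thought that the nitrogen lone pair would do little to lower the empty orbital. The saturated dimethoxymethyl group should offer no conjugation, and no strong electronic pull should speed the step. The chlorine on C9 should lower the diene orbitals slightly. The barrier should therefore stand clearly above that of an activated dienophile with this diene. For the energy of the step, the forecaster reasoned that one carbon-carbon pi bond and one carbon-nitrogen pi bond would give way to two sigma bonds. It mistakenly judged the loss of the imine pi bond to be the cheaper of the two losses, though that bond is about as strong as a carbon-carbon pi bond or stronger, and it expected the bridged framework of the product to exact a cost. It expected a downhill step.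

What follows is electronic energy at ωB97M-V/def2-TZVP on geometries from B3LYP-D3(BJ)/def2-SVP in the gas phase, with each barrier counted from the separated molecules, wherever nothing else is named. Counted this way, the saddle point stands at a barrier of 22.2 kcal/mol at ωB97M-V/def2-TZVP//B3LYP-D3(BJ)/def2-SVP in the gas phase, in electronic energy, above the separated molecules. The blind forecast of 28.0 kcal/mol for the barrier in electronic energy above the separated molecules at ωB97M-V/def2-TZVP//B3LYP-D3(BJ)/def2-SVP in the gas phase came out 5.8 kcal/mol too high.

The other kinds of energy can now be taken in turn, and the first stop is a barrier of 24.4 kcal/mol at ωB97M-V/def2-TZVP//B3LYP-D3(BJ)/def2-SVP in the gas phase, in electronic energy with zero-point energy, above the separated molecules. Next comes a barrier of 23.5 kcal/mol at ωB97M-V/def2-TZVP//B3LYP-D3(BJ)/def2-SVP in the gas phase, in enthalpy, above the separated molecules. The free-energy count opens with a barrier of 38.6 kcal/mol at ωB97M-V/def2-TZVP//B3LYP-D3(BJ)/def2-SVP in the gas phase, in free energy (harmonic, 1 atm), above the separated molecules. The treatment of low modes then gives a barrier of 39.1 kcal/mol at ωB97M-V/def2-TZVP//B3LYP-D3(BJ)/def2-SVP in the gas phase, in free energy (low modes after Grimme, 1 atm), above the separated molecules. The standard state of a free energy names the reference pressure or concentration at which each species is taken to be present, for a dissolved species a fixed molar concentration. On the molar standard state, the harmonic count is a barrier of 36.7 kcal/mol at ωB97M-V/def2-TZVP//B3LYP-D3(BJ)/def2-SVP in the gas phase, in free energy (harmonic, 1 M), above the separated molecules. The count with treated low modes there is a barrier of 37.2 kcal/mol at ωB97M-V/def2-TZVP//B3LYP-D3(BJ)/def2-SVP in the gas phase, in free energy (low modes after Grimme, 1 M), above the separated molecules.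

The two partners can also meet first in a complex, the minimum at the reactant end of the path. Counted from the complex of the two partners the barrier in electronic energy at B3LYP-D3(BJ)/def2-SVP in the gas phase is 7.8 kcal/mol higher than counted from the separated molecules. The depth of the complex is no sharp number here: in a double-zeta basis close partners borrow each other's basis functions, and that lowers both the complex and the transition state by a few kcal/mol against the separated molecules. The calculation places the saddle point at a barrier of 27.3 kcal/mol at ωB97M-V/def2-TZVP//B3LYP-D3(BJ)/def2-SVP in the gas phase, in electronic energy, above the complex of the two partners. The corresponding free-energy count is a barrier of 31.2 kcal/mol at ωB97M-V/def2-TZVP//B3LYP-D3(BJ)/def2-SVP in the gas phase, in free energy (low modes after Grimme, 1 M), above the complex of the two partners.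

The step ends at a reaction energy of -22.9 kcal/mol at ωB97M-V/def2-TZVP//B3LYP-D3(BJ)/def2-SVP in the gas phase, in electronic energy, between the separate, relaxed molecules of the two sides. The blind forecast of -18.0 kcal/mol for the reaction energy in electronic energy between the separate, relaxed molecules of the two sides at ωB97M-V/def2-TZVP//B3LYP-D3(BJ)/def2-SVP in the gas phase came out 4.9 kcal/mol too high. The path closes with a reaction energy of -17.9 kcal/mol at ωB97M-V/def2-TZVP//B3LYP-D3(BJ)/def2-SVP in the gas phase, in electronic energy, between the minima at the two ends of the path. Beside it stands a reaction energy of -15.0 kcal/mol at B3LYP-D3(BJ)/def2-SVP in the gas phase, in electronic energy, between the minima at the two ends of the path.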